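Student: What does this step do to the aryl imidate, and how high is its barrier?

Tutor: Let us read the groups off the drawing, atom by atom: `C/[N:6]=[C:3](\C)[O:1][c:5]1ccc(OC(F)(F)F)cc1>>C[N:6]([C:3](C)=[O:1])[c:5]1ccc(OC(F)(F)F)cc1`. On the left, C3 carries a methyl group and stands between two heteroatoms, O1 and N6. N6 carries a methyl group of its own and is joined to C3 by a double bond. O1 is joined by single bonds to C3 and to C5, and C5 is a carbon of the benzene ring. The trifluoromethoxy group sits on the ring carbon para to C5.

Now look at the right side and compare it atom by atom. N6 carries three groups: its methyl group, C3 and the ring through C5. O1 is joined to C3 alone, by a double bond, and C3 still carries its methyl group. The product is a tertiary amide, with the aryl ring on nitrogen where the imidate had it on oxygen.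

So what has happened is a change of partner at C5. That carbon keeps its two ring neighbours and exchanges O1 for N6. Along the drawn bonds of the imidate, the way from C5 to N6 runs through O1 and C3, so the ring carbon and its new partner belong to one molecule, and no second molecule is drawn. One bond forms, one breaks, and two change their order. Both methyl groups and the trifluoromethoxy group stay on the atoms that carry them on the left.

That leaves your second question, the height of the barrier. Energies are electronic, at B3LYP-D3(BJ)/def2-SVP; the barrier is counted from the minimum at the reactant end of the path; each number in a solvent rests on single points at the gas-phase geometries and is set against the gas phase; 0.5 kcal/mol or less counts as about the same. For the step from the imidate to the amide, the calculation finds a barrier of 39.7 kcal/mol in the gas phase. For acetonitrile, the conductor-like model lowers the barrier by 2.9 kcal/mol; SMD lowers it by 3.4 kcal/mol. For toluene, the conductor-like model lowers the barrier by 1.6 kcal/mol; SMD lowers it by 2.1 kcal/mol. Acetonitrile leaves the barrier 1.3 kcal/mol below where toluene leaves it, both in the conductor-like model. By charge is meant the IAO charge. The labelled atoms, as drawn, are the imidate oxygen O1, the methyl-bearing carbon C3, the methyl-bearing nitrogen N6 and the ring carbon C5; C5-N6 forms, C5-O1 breaks, O1-C3 rises to a double bond and C3-N6 drops to a single bond. At the transition state the labelled atoms bear about as much charge, signs aside, as at the reactant end of the path. Take 100 steps computed alike whose labelled atoms bear about as much charge, signs aside, at the transition state: acetonitrile in the conductor-like model lowers the barrier in 46 of them, leaves it about the same in 36 and raises it in 18; this step is among the 46 with the lower barrier; in SMD acetonitrile lowers this step's barrier.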